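Study notes, forecast first, calculation second.

The forecaster could see the drawn reaction, the bonds that change, the level and the medium. It could see no number of the calculation: no energy, no distance, no bond order. Here is the reaction it had in front of it: `N#C[C:6]([C:1]1=[C:4]([CH3:5])CCCC1)=[O:3]>>N#C/[C:6](=[C:1]1\CCCC[C:4]1=[CH2:5])[OH:3]`.

Reading the drawing slowly. The reactant has a six-membered carbocycle with one double bond, C4-C1. C1 carries the carbonyl carbon C6, and C6 also bears the cyano group and O3. C4 carries the methyl carbon C5, and H5 is one of its three hydrogens. The four remaining ring carbons are plain methylene groups, and they look the same on both sides of the arrow. The cyano group also stays on C6.

Now the product side. H5-C5 breaks and H5-O3 forms, which leaves a hydroxyl group on C6. C5-C4 rises to a double bond, and that double bond is exocyclic to the ring. C1-C6 rises to a double bond as well. C4-C1 drops to a single bond, and C6-O3 drops to a single bond.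

The step drawn here, read from left to right, is a [1,5] sigmatropic shift of hydrogen from a methyl group, cis to the carbonyl group, to the oxygen of an enone or enal, giving a dienol.

Now the forecaster's reasoning, which used structure alone. The forecaster thought the reactant would draw stability from conjugation of the carbonyl with the ring alkene and the cyano group. The forecaster reasoned that the dienol would give up the strong carbon-oxygen double bond for a weaker carbon-carbon double bond and a hydroxyl bond. It expected the cyano group and the diene to make up for only part of that loss. The step should therefore be distinctly uphill. The forecaster concluded that an uphill step should have a late transition state. It expected H5-C5 to be substantially stretched at that point. H5-O3 should already be fairly short there. The forecaster reasoned that the hydrogen would have to be shared between C5 and O3 on its way across and that the pi system would have to reorganize. It also thought the ring would make the cyclic arrangement harder to reach. The forecaster judged that the step would need thermal activation. It guessed a value for the barrier and one distance each for H5-C5 and H5-O3.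

Now the calculation. Unless something else is named, barriers are counted from the minimum at the reactant end of the path and given in electronic energy, in the gas phase, at ωB97M-V/def2-TZVP//B3LYP-D3(BJ)/def2-SVP.

The balance of the whole step is a reaction energy of 7.3 kcal/mol at ωB97M-V/def2-TZVP//B3LYP-D3(BJ)/def2-SVP in the gas phase, in electronic energy, between the minima at the two ends of the path. The step itself has a 31.0 kcal/mol barrier at ωB97M-V/def2-TZVP//B3LYP-D3(BJ)/def2-SVP in the gas phase, in electronic energy, above the minimum at the reactant end of the path. The blind forecast of 46.0 kcal/mol for the barrier in electronic energy above the minimum at the reactant end of the path at ωB97M-V/def2-TZVP//B3LYP-D3(BJ)/def2-SVP in the gas phase lies 15.0 kcal/mol over the calculated value.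

Distances next, beginning with the methyl carbon and its hydrogen. The optimised reactant has an H5-C5 distance of 1.10 Å at the reactant end of the path. The saddle point has an H5-C5 distance of 1.38 Å at the transition state. The forecast of 1.40 Å for H5-C5 is 0.02 Å longer than the calculated value and counts as a hit.

Over to the oxygen side, where the saddle point has an H5-O3 distance of 1.25 Å. The forecast of 1.25 Å for H5-O3 is exactly the calculated value and counts as a hit. The dienol has an H5-O3 distance of 0.97 Å at the product end of the path.

Beyond the distances, I want the bonds themselves. By bond order is meant the Wiberg bond order in the IAO basis, by charge the IAO charge, at B3LYP-D3(BJ)/def2-SVP. The migrating hydrogen is bound at the saddle point through H5-C5 with a bond order of 0.44 at the transition state and H5-O3 with a bond order of 0.41. Along the methyl side of the chain the calculation has C5-C4 with a bond order of 1.39 and C4-C1 with a bond order of 1.32. On the carbonyl side stand C1-C6 with a bond order of 1.36 and C6-O3 with a bond order of 1.36.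

Charges come in pairs, each atom at both places. For the migrating atom: H5 with a charge of 0.16 e at the reactant end of the path, then H5 with a charge of 0.27 e at the transition state. For the carbon it leaves: C5 with a charge of -0.39 e at the reactant end of the path, then C5 with a charge of -0.44 e at the transition state. For the oxygen that receives it: O3 with a charge of -0.38 e at the reactant end of the path, then O3 with a charge of -0.42 e at the transition state.

What does the path look like? Along the path the bonds change in one stage. At the transition state, H5-C5 and H5-O3 are about equally far along.

And where on the path does the saddle point stand? H5-C5 has made 55% of its change in bond order at the transition state, and H5-O3 has made 50% of its change in bond order. On average the two forming and breaking bonds stand at 52% of their change in bond order. The blind forecast that the transition state would be late does not hold: the saddle point is central.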